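`CC(C)/[CH:1]=[S+:7]/[O-:9].CN(C)C(=O)[CH:4]=[CH2:8]>>CC(C)[C@@H:1]1[S:7][O:9][CH2:8][C@H:4]1C(=O)N(C)C`

`CC(C)/[CH:1]=[S+:7]/[O-:9].C1CC1[CH:4]=[CH2:8]>>CC(C)[C@@H:1]1[S:7][O:9][CH2:8][C@H:4]1C1CC1`

The pair shown is made of two reactions of a single class: from left to right as drawn, a 1,3-dipolar cycloaddition of a sulfine (a thiocarbonyl oxide) to an alkene each time.

The dimethylcarbamoyl member and the cyclopropyl member share the same left-hand partner, a sulfine in which C1 carries an isopropyl group and a hydrogen and stands double-bonded to S7, with a formal positive charge on S7 and a formal negative charge on O9. Beside the sulfine, each left-hand side holds an alkene whose double bond joins C4 to the methylene end C8. Each right-hand side is a single neutral molecule with a ring of five atoms, running C1, S7, O9, C8, C4 and back to C1. Two bonds are new in that ring: C1-C4 forms between the sulfine carbon and the substituted alkene carbon, and O9-C8 forms between the sulfine oxygen and the methylene end. C1-S7 drops to a single bond, C4-C8 drops to a single bond, and the formal charges on S7 and O9 are gone. The one group that is changed stands on C4, an atom whose bonds change, on both sides of the reaction: a dimethylcarbamoyl group, bound through its carbonyl carbon, in the dimethylcarbamoyl member, and a cyclopropyl group, bound through a ring carbon, in the cyclopropyl member.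

For both members the reaction energy is taken between the separate, relaxed molecules of the two sides, right-hand side less left-hand side; the same structures, optimised at B3LYP-D3(BJ)/def2-SVP, are used for both kinds of energy, and the harmonic frequencies come from that level; only the kind of energy changes; level and medium stay B3LYP-D3(BJ)/def2-SVP and the gas phase; lower means more negative or less positive, and a lower member is named only where the two differ by more than 1.0 kcal/mol; the conditions behind a free energy are an ideal gas at 1 atm for each molecule, and 298.15 K; both reactions join two molecules into one; the entropy lost with the free motion of two molecules enters only the free energy, with a plus sign. The reaction energies in electronic energy are -45.3 kcal/mol (the dimethylcarbamoyl member) and -43.5 kcal/mol (the cyclopropyl member); the dimethylcarbamoyl member's reaction energy is the lower of the two, by 1.8 kcal/mol. In free energy, -26.0 kcal/mol is computed as the reaction energy of the dimethylcarbamoyl member, -25.4 kcal/mol as that of the cyclopropyl member: a difference of 0.6 kcal/mol, too close to call. The cyclopropyl member's reaction energy less the dimethylcarbamoyl member's equals the energy of an exchange on paper, in which the cyclopropyl member's reaction runs forwards and the dimethylcarbamoyl member's backwards. Between electronic energy and free energy the shifts in reaction energy are +19.3 kcal/mol for the dimethylcarbamoyl member, +18.1 kcal/mol for the cyclopropyl member; that takes the difference from +1.8 kcal/mol to +0.6 kcal/mol: a change of 1.2 kcal/mol. In this class, where 480 pairs of 376 reactions are counted, this change of the kind of energy shifts a reaction energy by 18.6 kcal/mol and the difference within a pair by 0.5 kcal/mol, median sizes; in eight pairs out of ten the difference changes by at most 1.0 kcal/mol; ranking is possible in electronic energy for 374 pairs: in free energy the ranking comes out the same in 337, opposite in none, too close to call in 37; this pair is part of that count. For a pair of the class that was not counted, the difference in electronic energy serves as the estimate in free energy, to within 1.0 kcal/mol eight times out of ten; in 337 of the 374 ranked pairs the lower member stays the same; for a single reaction energy the median shift is 18.6 kcal/mol, two times the difference's 0.5 kcal/mol or more; agreement between the two settings is counted; the accuracy of the harmonic treatment is a separate matter. In this pair the difference changes by 1.2 kcal/mol, outside the rule's 1.0 kcal/mol; the ranking that can be given in electronic energy, with the dimethylcarbamoyl member lower, is too close to call in free energy.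

How often such an estimate holds was counted on some computed cases of the class; for further cases it may hold less often.

The def2-SVP basis is too small for the bonds of oxidised sulfur. With the geometries unchanged, a better level, ωB97M-V/def2-TZVP, gives electronic reaction energies of -36.6 kcal/mol for the dimethylcarbamoyl member and -35.2 kcal/mol for the cyclopropyl member.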